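What barrier does the calculation give for the step `COc1ccccc1[C:6](=[O:2])[CH2:9][SiH:8](C)C>>COc1ccccc1[C:6]([O:2][SiH:8](C)C)=[CH2:9]`, and where does that barrier stand among the steps of its class?

On the reacting carbon C6 sit a benzene ring and the doubly bonded oxygen O2, so the reactant `COc1ccccc1[C:6](=[O:2])[CH2:9][SiH:8](C)C` is a ketone. The third substituent of C6 is the methylene carbon C9, which carries two hydrogens and Si8. Si8 in turn bears one hydrogen and two methyl groups, which makes it a dimethylsilyl group. On the benzene ring, the carbon next to the one that bears C6 carries a methoxy group. Si8 and O2 stand at the two ends of the chain O2, C6, C9, Si8, three bonds apart. The step drawn here, read from left to right, is a 1,3-shift of a silyl group from carbon to oxygen.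

The silyl group leaves C9 and arrives at O2: Si8-C9 breaks and Si8-O2 forms. In the same step C6-O2 drops to a single bond and C9-C6 rises to a double bond. The hydrogen and the two methyl groups on Si8 stay on Si8, the two hydrogens stay on C9, and the benzene ring stays on C6. The methoxy group stands in the same place on both sides of the arrow. New in the product `COc1ccccc1[C:6]([O:2][SiH:8](C)C)=[CH2:9]` are the silicon-oxygen bond and the carbon-carbon double bond: C9 is now a terminal methylene carbon, C6 an alkene carbon bearing O2 and the benzene ring, O2 a bridge between C6 and Si8, and Si8 bears oxygen in place of carbon.

Geometries from B3LYP-D3(BJ)/def2-SVP; on them electronic energies in the gas phase, barriers from the reactant at its lowest located minimum. The barrier of this step: 30.9 kcal/mol at B3LYP/def2-SVP; 33.4 kcal/mol at B3LYP-D3(BJ)/def2-SVP; the move, +2.5 kcal/mol. For that change the class's median is +1.0 kcal/mol over 118 steps computed alike; eight of ten lie between -0.1 kcal/mol and +1.7 kcal/mol; this step lies over the upper end of that span. A next step of this class computed alike: its barrier at B3LYP/def2-SVP plus the class's median, give or take 1.1 kcal/mol, is what to expect at B3LYP-D3(BJ)/def2-SVP: it held in eight of ten or more of these steps. For this step the sum did not come within the allowance: 31.9 kcal/mol, 1.5 kcal/mol from its barrier at B3LYP-D3(BJ)/def2-SVP; with nothing added the two barriers lie 2.5 kcal/mol apart; this step is one of the 118 steps counted.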